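The question is how the step `C1CCC([C:9]([CH:1]=[C:10]=[O:4])=[O:8])C1.FC(F)(F)[CH:2]=[O:5]>>FC(F)(F)[C@H:2]1[O:8][C:9](C2CCCC2)=[CH:1][C:10](=[O:4])[O:5]1` runs along its path and how high its barrier comes out.

In `[O:4]=[C:10]=[CH:1][C:9](=[O:8])C1CCCC1`, C9 carries the cyclopentyl ring and the ketone oxygen O8. C9 is joined to C1, and C1 is joined to C10, the central ketene carbon, which bears O4. In `[O:5]=[CH:2]C(F)(F)F`, C2 carries the trifluoromethyl group, a hydrogen and the aldehyde oxygen O5. Two bonds form: O8-C2 and C10-O5. The product `[O:4]=[C:10]1[CH:1]=[C:9](C2CCCC2)[O:8][C@H:2](C(F)(F)F)[O:5]1` holds a six-membered ring with two ring oxygens. C9-C1 rises to a double bond, while O8-C9, C1-C10 and C2-O5 each drop to a single bond. As drawn, from left to right, this step is a [4+2] cycloaddition of an alpha-oxoketene with a carbonyl compound to a 1,3-dioxin-4-one.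

The forecaster reasoned that C10 would be the most electrophilic site of the ketene. It reasoned that O5 would engage C10 ahead of any contact between O8 and C2. The forecaster expected C10-O5 to stay ahead of O8-C2 along the path. It thought the path would run in one stage through one transition state without an intermediate. The forecaster reasoned that the trifluoromethyl group would raise the electrophilicity of C2 and lower the donor ability of O5, and it expected these two effects to balance roughly. The forecaster judged the height of the barrier from that balance. It reasoned that the strongly exothermic reaction would have a central transition state.

Now to the calculation. The level is B3LYP-D3(BJ)/def2-SVP in the gas phase and the energies are given in electronic energy, unless something else is named; a barrier is counted from the complex of the two partners. Bond orders are Wiberg bond orders in the IAO basis.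

The atoms to watch are O8, C2, C10 and O5. 1% into the stretch of the path in which the bonds change, the electronic energy at B3LYP-D3(BJ)/def2-SVP in the gas phase stands at 3.4 kcal/mol above the complex of the two partners; O8-C2 is 2.29 Å long (bond order 0.11), C10-O5 is 2.53 Å long (0.03).

Where does the transition state lie? The transition state comes at 42% of the stretch of the path in which the bonds change. At that point the calculation gives a barrier in electronic energy above the complex of the two partners at B3LYP-D3(BJ)/def2-SVP in the gas phase that comes to 6.2 kcal/mol. Beside it stands a barrier in electronic energy above the complex of the two partners at ωB97M-V/def2-TZVP//B3LYP-D3(BJ)/def2-SVP in the gas phase that comes to 8.8 kcal/mol. On the height of the barrier, the blind forecast of 12.0 kcal/mol for the barrier in electronic energy above the complex of the two partners at B3LYP-D3(BJ)/def2-SVP in the gas phase lies 5.8 kcal/mol over the calculated value. The blind forecast that the transition state would be central does not hold: judged by how far the bond changes have come, the transition state is early. As for the shape of the path, the forecast that the path would run in one stage does not hold: the path runs in two stages through a single transition state, with no minimum between them.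

For the new bonds, O8-C2 is half changed at 57% of the stretch of the path in which the bonds change, and C10-O5 is half changed at 65% of that stretch. The blind forecast that C10-O5 would change before O8-C2 along the path has the numbers leaning against it: they put O8-C2 ahead, though not by enough on every measure for a firm call.

Past the transition state, the atoms to look at are again O8, C2, C10 and O5. 76% into the stretch of the path in which the bonds change, the electronic energy at B3LYP-D3(BJ)/def2-SVP in the gas phase stands at 7.3 kcal/mol below the complex of the two partners; O8-C2 is 1.55 Å long (bond order 0.78), C10-O5 is 1.65 Å long (0.66). At 76% of that stretch the path is not yet at its end: the energy there lies 18.0 kcal/mol above the minimum at the product end of the path. The step has a reaction energy in electronic energy between the minima at the two ends of the path at B3LYP-D3(BJ)/def2-SVP in the gas phase that comes to -25.3 kcal/mol.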